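Start with what the forecaster had in front of it. It saw the structures, the bonds that change, the level, the medium and the question asked. And what did it lack? It saw no number of the calculation. Here is the step it was given: `C[C:1]1=[CH:6]C[CH:5]=[CH:7]1.CCC[CH:8]=[O:9]>>CCC[C@@H:8]1[C@@H:6]2C[C@@H:5]([CH:7]=[C:1]2C)[O:9]1`.

The step drawn here, read from left to right, is a hetero-Diels-Alder reaction of a diene with a heterodienophile.

Partner A is `C[C:1]1=[CH:6]C[CH:5]=[CH:7]1`, which bears C1, C5, C6 and C7, and partner B is `CCC[CH:8]=[O:9]`, which bears C8 and O9.

Read the drawing with me before anything else. Partner A is a five-membered ring, C1 carries the methyl group, and the methylene carbon stays bonded to both C5 and C6. In partner B the propyl chain sits on C8. Two bonds form: C6-C8 and C5-O9. C1-C7 rises to a double bond. C6-C1 drops to a single bond, C7-C5 drops to a single bond and C8-O9 drops to a single bond.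

What can you reason from this alone? The forecaster reasoned that the methyl group on C1 would raise the electron density at C6. It reasoned that C8 would be the electrophilic end of the carbonyl. It expected the oxygen to complete its bonding to C5 only late. So the C6-C8 bond should be well advanced at the transition state, and the C5-O9 bond should stay long with the oxygen only loosely engaged.

How high would the barrier be? The forecaster thought that an unactivated aliphatic aldehyde would be a poor dienophile with no catalyst or polar medium present. It expected a large entropic penalty in free energy from turning two molecules into one. The forecaster concluded that the barrier would carry both costs.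

And the look of the transition state? The forecaster concluded that it would be central, with the advanced carbon-carbon bond averaged against the lagging carbon-oxygen bond.

Now open the calculation, and begin with its terms. The level is PBE0-D3(BJ)/def2-TZVP//B3LYP-D3(BJ)/def2-SVP in the gas phase, the energies are given in free energy (harmonic, 1 M) and a barrier is counted from the separated molecules, unless something else is named.

How high is the climb, then? The barrier in free energy (harmonic, 1 M) above the separated molecules in the gas phase, always with the saddle point and the minima on both sides as optimised at B3LYP-D3(BJ)/def2-SVP, comes to 31.4 kcal/mol at B3LYP-D3(BJ)/def2-SVP, 35.7 kcal/mol at M06-2X/def2-TZVP, 34.5 kcal/mol at ωB97M-V/def2-TZVP, 34.9 kcal/mol at ωB97X-D/6-311+G(d,p) and 30.6 kcal/mol at PBE0-D3(BJ)/def2-TZVP. The blind forecast of 32.0 kcal/mol for the barrier in free energy (harmonic, 1 M) above the separated molecules at PBE0-D3(BJ)/def2-TZVP//B3LYP-D3(BJ)/def2-SVP in the gas phase came out 1.4 kcal/mol too high, which counts as a hit.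

What about the two ends of the step? Between them the calculation places a 4.0 kcal/mol reaction energy between the separate, relaxed molecules of the two sides, in free energy (harmonic, 1 M) at PBE0-D3(BJ)/def2-TZVP//B3LYP-D3(BJ)/def2-SVP in the gas phase.

Let us look at the orbitals of the two partners. Partner A has the HOMO of partner A at -5.9 eV at B3LYP-D3(BJ)/def2-SVP and the LUMO of partner A at -0.4 eV at B3LYP-D3(BJ)/def2-SVP. Partner B has the HOMO of partner B at -6.9 eV at B3LYP-D3(BJ)/def2-SVP and the LUMO of partner B at -0.7 eV at B3LYP-D3(BJ)/def2-SVP. Which pairing is the closer one? The gap from the HOMO of partner B to the LUMO of partner A at B3LYP-D3(BJ)/def2-SVP, 6.5 eV, is larger than the gap from the HOMO of partner A to the LUMO of partner B at B3LYP-D3(BJ)/def2-SVP, 5.1 eV.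

Turn now to the geometry. You are looking at the exo saddle point, and its reacting atoms form a ring of six atoms. Along the path the bonds change in one stage.

Take the carbon-carbon bond on its own. The optimised structure has a C6-C8 distance of 1.94 Å at the transition state. The forecast of 2.05 Å for C6-C8 came out 0.11 Å too long, which counts as a hit. For comparison, the path ends with a C6-C8 distance of 1.56 Å at the product end of the path.

What of the carbon-oxygen bond? The saddle point has a C5-O9 distance of 2.15 Å at the transition state. The forecast of 2.40 Å for C5-O9 came out 0.25 Å too long. The path ends here with a C5-O9 distance of 1.46 Å at the product end of the path.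

Lengths are one measure, and there is a second one to bring in. Charges are IAO charges and bond orders are Wiberg bond orders in the IAO basis, at B3LYP-D3(BJ)/def2-SVP.

The two new bonds stand at a C6-C8 bond order of 0.52 at the transition state and a C5-O9 bond order of 0.30. Inside the ring of partner A you find a C1-C7 bond order of 1.41, a C6-C1 bond order of 1.29 and a C7-C5 bond order of 1.46. The carbonyl of partner B has a C8-O9 bond order of 1.40.

So how far along is each new bond? C6-C8 stands at 55% of its change in bond order, and C5-O9 stands at 32% of its change in bond order. On average the two forming bonds stand at 44% of their change in bond order, and the calculation gives a synchronicity of 0.74 at the transition state. At the transition state, C6-C8 is further along than C5-O9.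

The blind forecast that the transition state would be central holds: the saddle point is central.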